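How far along its path does the saddle point of this step lie, and where does that stand among steps of its kind?

Let us start at the reactant end of the path, before any bond has started to change, and read the structures as they are drawn: `CC(=O)[N-:2][N+:6](C)=[CH2:9].CC(=O)O[CH:4]=[CH2:8]>>CC(=O)O[C@@H:4]1[N:2](C(C)=O)[N:6](C)[CH2:9][CH2:8]1`. As drawn, from left to right, this step is a 1,3-dipolar cycloaddition of an azomethine imine to an alkene.

Take the two molecules one at a time. The azomethine imine is `CC(=O)[N-:2][N+:6](C)=[CH2:9]`. Its three reacting atoms form a chain: N2, N6, C9. N2 carries the formal negative charge and also an acetyl group, whose carbonyl carbon is its direct neighbour. N6 carries the formal positive charge and a methyl group, is singly bonded to N2 and doubly bonded to C9. C9 is a methylene end, with two hydrogens and no other substituent.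

The alkene is `CC(=O)O[CH:4]=[CH2:8]`, vinyl acetate. Its double bond joins C4 to C8. C4 bears one hydrogen and the single-bonded oxygen of the acetate group, and C8 is a methylene end.

Now let us see what must change to get from there to the product, `CC(=O)O[C@@H:4]1[N:2](C(C)=O)[N:6](C)[CH2:9][CH2:8]1`. Two bonds form. C9-C8 is a new bond that joins the two methylene ends. N2-C4 is a new bond that joins the nitrogen bearing the acetyl group to the carbon bearing the acetate oxygen. Meanwhile, the two drawn double bonds give way: C9-N6 drops to a single bond, and C8-C4 drops to a single bond. No bond is marked as breaking, and neither molecule loses an atom. The formal charges on N2 and N6 are gone in the drawn product.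

The product as drawn holds a five-membered ring. Walking round it from C4, you meet N2, N6, C9, C8 and then C4 again. Every substituent has stayed where it was: the acetyl group on N2, the methyl group on N6 and the acetate group on C4. C4 now carries a drawn configuration, and C8 and C9 are the two methylene groups of the ring.

The transition state of this step has the exo shape.

Counted from the complex of the two partners, the energies are electronic, at B3LYP-D3(BJ)/def2-SVP in the gas phase; how far a bond has come is measured by the share made of its change in Wiberg bond order from end to end of the path. This step's barrier is 8.9 kcal/mol and its reaction energy -38.7 kcal/mol. The saddle point has C9-C8 at 2.20 Å (bond order 0.36) and N2-C4 at 2.29 Å (bond order 0.25). The 120 steps of its class, computed alike, have a median of 31% for how far the two forming bonds have come at the saddle point, and eight of ten lie between 27% and 34%; here it is 31% on the mean: this step lies inside that span. Cut in two at their median reaction energy, -37.5 kcal/mol, these steps part so: the more downhill half has its saddle points at a median of 31%, the other half at 32%: in this class the two halves do not part clearly; this step is of the more downhill half. Three classes computed alike, in the order of their median reaction energies, each with that median and with the median of how far the bonds have come at its saddle points: this step's own class, 120 steps: -37.5 kcal/mol, 31%; 66 steps of the kind a transfer of two hydrogens from formic acid to a carbonyl group, drawn as one step: -17.7 kcal/mol, 42%; 408 steps of the kind a cheletropic loss of sulfur dioxide from a 3-sulfolene to a diene: +1.1 kcal/mol, 54%. At the more reliable ωB97M-V/def2-TZVP the median reaction energy for the cheletropic loss of sulfur dioxide from a 3-sulfolene to a diene would be about +14 kcal/mol in place of +1.1 kcal/mol.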